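The forecaster saw what a chemist sees on a reaction scheme: the drawn structures, the bonds that change, the level and the medium. It saw no number from the calculation.

The scheme is this: `c1(c(OC(NC(O[c:5]2c3ccccc3c[cH:6][cH:8]2)=O)=O)c(C(C)C)ccc1)C(C)C.F[C:3](F)F>>c1cc(c(c(c1)C(C)C)OC(=O)NC(O[C:5]1[C@@H:8]([CH:6]=Cc2c1cccc2)[C:3](F)(F)F)=O)C(C)C`. On the left, the ring carbon C5 carries the oxygen of the long chain, and C8 is bonded to C5 and to C6. The partner is the trifluoromethyl radical, with its unpaired electron on C3. On the right, C3 is bonded to C8, which has four single bonds, and C5 is drawn as the radical carbon. One bond forms, C8-C3. The drawing shows an addition of a small carbon radical to a carbon of a six-membered aromatic ring.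

The forecaster reasoned that the trifluoromethyl radical was very reactive and that the new carbon-carbon bond was strong. The forecaster expected a clearly exothermic step and an early transition state with the radical at a long distance from C8. The forecaster thought that the fused benzene ring and the attached oxygen would stabilize the radical on C5. It reasoned that the second ring would keep its aromatic character, so that the step should cost less aromatic stabilization than attack on a simple benzene. The forecaster thought that the carbonyl group on the oxygen would weaken its donation and slightly reduce the polar attraction for an electrophilic radical. It judged that a high-lying occupied orbital of the naphthalene ring would offset this. The forecaster argued that dispersion attraction in the approaching pair would further lower an electronic barrier counted from the separated molecules. The forecaster concluded with one figure for the barrier and one for the forming C8-C3 bond.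

Gas-phase electronic energy is meant, measured from the separate molecules. The origin of both geometries and energies is OrbMol v2, which is a neural network potential.

The whole step comes out at a -29.0 kcal/mol reaction energy between the isolated, relaxed molecules of the two sides. The reacting pair faces a 2.1 kcal/mol barrier. The blind guess of 2.0 kcal/mol for the barrier lies 0.1 kcal/mol under the calculated value. The barrier rests on one starting conformer.

Now the geometry around C8, beginning with the ring bonds. On the side of the oxygen-bearing carbon, the computation gives a C5-C8 length of 1.36 Å at the reactant end of the path, C5-C8 measuring 1.38 Å at the saddle point and C5-C8 measuring 1.49 Å at the product end of the path. On the other side, the optimised structures have C8-C6 of length 1.41 Å at the reactant end, C8-C6 measuring 1.43 Å in the transition state and C8-C6 measuring 1.50 Å in the path's last minimum. For the new bond, the computed structures show C8-C3 of length 1.53 Å at the path's end and C8-C3 measuring 2.22 Å at the saddle point. The guess of 2.35 Å for C8-C3 is 0.13 Å longer than the calculated value. The potential was built to copy ωB97M-V in def2-TZVPD. The energy of the separated reactants was raised by four tenths of a kcal/mol, a shift fitted to DFT on like steps.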